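Which barrier does this step have in two kinds of calculation, and what is to be allowed for on a next step of its class? In `Cl[C:1]#[CH:3].C[S:8][OH:6]>>C[S@@:8]([C:1](Cl)=[CH2:3])=[O:6]`, the alkyne carbon C1 bears chlorine and its partner C3 bears one hydrogen, while in the sulfenic acid S8 bears a methyl group and O6, and O6 bears H6. As drawn, from left to right, this step is a syn addition of a sulfenic acid to an alkyne over five centres, giving the vinyl sulfoxide. Two bonds form and one breaks. The O6-H6 bond breaks and the C3-H6 bond forms, which carries H6 from oxygen to carbon. The new C1-S8 bond joins the chlorine-bearing carbon to sulfur. The triple bond C3-C1 drops to a double bond. In the product, C1 bears chlorine and S8, C3 is a methylene end, and O6 is drawn doubly bound to S8. The geometries come from B3LYP-D3(BJ)/def2-SVP; the barriers, electronic energies in the gas phase, count from the separated molecules. At B3LYP/def2-SVP this step's barrier is 10.1 kcal/mol, at B3LYP-D3(BJ)/def2-SVP 4.4 kcal/mol: a move by -5.7 kcal/mol. Computed alike, 338 steps of its class show a median move of -6.4 kcal/mol; the middle eight tenths reach from -9.1 kcal/mol to -5.1 kcal/mol: this step lies inside that span. For a next step of this class computed alike: add the class's median to the barrier at B3LYP/def2-SVP and allow for 2.7 kcal/mol: in eight of ten or more of these steps the sum lay that near the barrier at B3LYP-D3(BJ)/def2-SVP. With nothing added this step's barriers at B3LYP/def2-SVP and at B3LYP-D3(BJ)/def2-SVP lie 5.7 kcal/mol apart; after the median is added the sum, 3.7 kcal/mol, stands 0.7 kcal/mol away, within the allowance. This step is one of the 338 steps counted.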